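Let us start with the drawing on the board: `C[C:5](=[O:4])[N:6](C)[SiH2:1]c1c(F)c(F)c(F)c(F)c1F>>C/[C:5]([O:4][SiH2:1]c1c(F)c(F)c(F)c(F)c1F)=[N:6]\C`. On the left, N6 carries a methyl group and the silyl group, and Si1 carries two hydrogens and a pentafluorophenyl ring. C5, the neighbour of N6, carries a methyl group and is double-bonded to O4. On the right, the silyl group sits on O4, and N6 keeps its methyl group. As drawn, from left to right, this step is a 1,3-shift of a silyl group from nitrogen to oxygen. Reading the two sides against each other, Si1-O4 forms, Si1-N6 breaks, N6-C5 rises to a double bond and C5-O4 drops to a single bond.

There is one saddle point between these two minima, and we want to pin down what we mean by its barrier. How high is it? How far does the number move when we change the kind of energy? And how far does it move when we keep the geometries and change the method?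

We need a common footing for all of this. Here it is: energies are given in electronic energy at ωB97M-V/def2-TZVP//B3LYP-D3(BJ)/def2-SVP in the gas phase, unless something else is named, and a barrier is counted from the reactant at its lowest located minimum. On that footing, the calculation gives a 9.8 kcal/mol barrier in electronic energy above the reactant at its lowest located minimum at ωB97M-V/def2-TZVP//B3LYP-D3(BJ)/def2-SVP in the gas phase.

Now we go through the kinds of energy, one at a time. Zero-point energy is the vibrational energy that a molecule keeps even in its lowest vibrational state. Counting it, we write down a 9.3 kcal/mol barrier in electronic energy with zero-point energy above the reactant at its lowest located minimum at ωB97M-V/def2-TZVP//B3LYP-D3(BJ)/def2-SVP in the gas phase. Seen from the geometry's own level, going from electronic energy to electronic energy with zero-point energy at B3LYP-D3(BJ)/def2-SVP in the gas phase moves the barrier, counted from the reactant at its lowest located minimum, by 0.5 kcal/mol, which counts as about the same. Enthalpy brings us to a 9.0 kcal/mol barrier in enthalpy above the reactant at its lowest located minimum at ωB97M-V/def2-TZVP//B3LYP-D3(BJ)/def2-SVP in the gas phase. From the geometry's own level again, going from electronic energy to enthalpy at B3LYP-D3(BJ)/def2-SVP in the gas phase moves the barrier, counted from the reactant at its lowest located minimum, by 0.8 kcal/mol, which counts as about the same. Next on the board goes a 9.6 kcal/mol barrier in free energy (harmonic, 1 atm) above the reactant at its lowest located minimum at ωB97M-V/def2-TZVP//B3LYP-D3(BJ)/def2-SVP in the gas phase. The treatment of the low modes gives us a 9.6 kcal/mol barrier in free energy (low modes after Grimme, 1 atm) above the reactant at its lowest located minimum at ωB97M-V/def2-TZVP//B3LYP-D3(BJ)/def2-SVP in the gas phase. Changing the standard state as well, we arrive at a 9.6 kcal/mol barrier in free energy (low modes after Grimme, 1 M) above the reactant at its lowest located minimum at ωB97M-V/def2-TZVP//B3LYP-D3(BJ)/def2-SVP in the gas phase.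

Now we hold the structures still and swap the method. With the saddle point and the minima on both sides kept as optimised at B3LYP-D3(BJ)/def2-SVP, the barrier in electronic energy above the reactant at its lowest located minimum in the gas phase comes to 12.3 kcal/mol at B3LYP-D3(BJ)/def2-SVP, 11.3 kcal/mol at B3LYP-D3(BJ)/def2-TZVP, 11.9 kcal/mol at ωB97X-D/def2-SVP, 10.8 kcal/mol at ωB97X-D/def2-TZVP and 9.8 kcal/mol at ωB97M-V/def2-TZVP. Against the geometry's own level, going from B3LYP-D3(BJ)/def2-SVP to ωB97X-D/def2-SVP//B3LYP-D3(BJ)/def2-SVP, in electronic energy in the gas phase, moves the barrier, counted from the reactant at its lowest located minimum, by 0.5 kcal/mol, which counts as about the same. Against that same reference, going from B3LYP-D3(BJ)/def2-SVP to ωB97X-D/def2-TZVP//B3LYP-D3(BJ)/def2-SVP, in electronic energy in the gas phase, lowers the barrier, counted from the reactant at its lowest located minimum, by 1.5 kcal/mol.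

Where does the step lead? The step has a reaction energy in electronic energy between the minima at the two ends of the path at B3LYP-D3(BJ)/def2-SVP in the gas phase that comes to 5.0 kcal/mol. It also has a reaction energy in electronic energy between the minima at the two ends of the path at ωB97M-V/def2-TZVP//B3LYP-D3(BJ)/def2-SVP in the gas phase that comes to 3.7 kcal/mol.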